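Two bonds have to break in `O=[N+]([O-])c1cccc(-[n:4]2[c:5](=O)[o:8][c:3](-c3ccccc3)[n:6]2)c1>>O=[C:5]=[O:8].O=[N+]([O-])c1cccc([N-:4][N+:6]#[C:3]c2ccccc2)c1`: C3-O8 and N4-C5. No new bond forms. Of the bonds that remain, C5-O8 rises to a double bond and C3-N6 rises to a triple bond. As drawn, from left to right, this step is a loss of carbon dioxide from a 1,3,4-oxadiazol-2(3H)-one to a nitrile imine.

Now look at what sits on those atoms. The ring has five atoms. You see a phenyl group on C3, a benzene ring carrying a nitro group on N4, and a carbonyl oxygen on C5, while N6 links C3 to N4. On the right of the arrow, C5 and O8 have left as carbon dioxide, and the chain N4, N6, C3 remains, with a formal negative charge on N4 and a formal positive charge on N6.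

What do you have to ask? Do the two bonds go in one event, or does an intermediate lie between? Which one goes ahead? Where does the saddle point lie between ring and products? The path runs in one stage.

How far apart have the atoms moved? The ring starts with C3-O8 measuring 1.36 Å at the reactant end of the path and N4-C5 measuring 1.39 Å. The saddle point has C3-O8 at 2.29 Å and N4-C5 at 1.77 Å at the transition state.

How far has each bond come? For that you need a yardstick: by bond order is meant the Wiberg bond order in the IAO basis, by charge the IAO charge, at B3LYP-D3(BJ)/def2-SVP. The bond order of C3-O8 at the transition state, 0.15, is smaller than that of N4-C5, 0.52. C3-O8 stands at 86% of its change in bond order at the transition state, while N4-C5 stands at 54% of its change in bond order. Along the path N4-C5 lags behind C3-O8. The two breaking bonds have made 70% of their change in bond order on average at the transition state, and the transition state is late.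

And the two bonds that remain? The same point has a bond order of 2.18 for C3-N6 at the transition state and a bond order of 1.61 for C5-O8.

Where does the charge go as the ring opens at oxygen? In the calculation, O8 carries -0.30 e on O8 at the reactant end of the path and -0.48 e on O8 at the transition state.

How high is all this? Energies are given in free energy (low modes after Grimme, 1 M) at B3LYP-D3(BJ)/def2-TZVP//B3LYP-D3(BJ)/def2-SVP in the gas phase, unless something else is named, and a barrier is counted from the minimum at the reactant end of the path. In the calculation the climb comes out as a 45.0 kcal/mol barrier in free energy (low modes after Grimme, 1 M) above the minimum at the reactant end of the path at B3LYP-D3(BJ)/def2-TZVP//B3LYP-D3(BJ)/def2-SVP in the gas phase.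

And where does the step end? For the products you get a reaction energy of 23.3 kcal/mol in free energy (low modes after Grimme, 1 M) between the minima at the two ends of the path at B3LYP-D3(BJ)/def2-TZVP//B3LYP-D3(BJ)/def2-SVP in the gas phase. For steps of this kind the more reliable ωB97M-V/def2-TZVP puts the barrier about 9 kcal/mol higher than B3LYP-D3(BJ)/def2-TZVP does.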